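`CC(C)/[CH:5]=[S+:7]/[O-:3].C/[CH:2]=[CH:4]\C(F)(F)F`

Let us start with what sits where. C5 carries a hydrogen and an isopropyl group, and it is double-bonded to S7. S7 has a formal positive charge, and O3 on S7 has a formal negative charge. On the other partner, C2 carries a methyl group and C4 carries a trifluoromethyl group, with a double bond between those two carbons. Here is the step as drawn: `CC(C)/[CH:5]=[S+:7]/[O-:3].C/[CH:2]=[CH:4]\C(F)(F)F>>CC(C)[C@H:5]1[S:7][O:3][C@@H:4](C(F)(F)F)[C@H:2]1C`.

As drawn, from left to right, this step is a 1,3-dipolar cycloaddition of a sulfine (a thiocarbonyl oxide) to an alkene.

Two bonds form, C5-C2 and O3-C4. C5-S7 drops to a single bond, and C2-C4 drops to a single bond. The product has a ring of five atoms: C5, S7, O3, C4 and C2. The transition state we are discussing is the endo one.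

Before any number goes up, let us hear the forecaster, who has only the structures. The forecaster reasoned, probably mistakenly, that the isopropyl group would make C5 the nucleophilic end of the dipole; in a sulfine that end is usually the oxygen. It reasoned that O3 would close onto C4 as the more electrophilic carbon, but that ranking is probably mistaken too, since the trifluoromethyl group should make C2 the more electrophilic one. The forecaster expected the electron-poor alkene to lower the barrier relative to a plain alkene. It thought the three substituents would raise the barrier somewhat. The forecaster reasoned that two pi bonds would be traded for two sigma bonds. It expected the weak carbon-sulfur pi bond to be cheap to lose. It thought the reaction should run strongly downhill. It expected the new ring and the weak sulfur-oxygen single bond to take back part of that gain.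

Now we need an energy, and first our convention: unless something else is named, an energy here is an electronic energy at ωB97M-V/def2-TZVP on geometries from B3LYP-D3(BJ)/def2-SVP in the gas phase, and a barrier is counted from the separated molecules. The calculation arrives at a barrier in electronic energy above the separated molecules at ωB97M-V/def2-TZVP//B3LYP-D3(BJ)/def2-SVP in the gas phase that comes to 21.3 kcal/mol. The blind forecast of 18.0 kcal/mol for the barrier in electronic energy above the separated molecules at ωB97M-V/def2-TZVP//B3LYP-D3(BJ)/def2-SVP in the gas phase lies 3.3 kcal/mol under the calculated value.

That same saddle point can carry other numbers, so we go through them one kind at a time. Next on the board is a barrier in electronic energy with zero-point energy above the separated molecules at ωB97M-V/def2-TZVP//B3LYP-D3(BJ)/def2-SVP in the gas phase that comes to 23.0 kcal/mol. Then we write a barrier in enthalpy above the separated molecules at ωB97M-V/def2-TZVP//B3LYP-D3(BJ)/def2-SVP in the gas phase that comes to 22.2 kcal/mol. The next entry is a barrier in free energy (harmonic, 1 atm) above the separated molecules at ωB97M-V/def2-TZVP//B3LYP-D3(BJ)/def2-SVP in the gas phase that comes to 37.4 kcal/mol. Going from electronic energy to free energy (harmonic, 1 atm) at B3LYP-D3(BJ)/def2-SVP in the gas phase raises the barrier, counted from the separated molecules, by 16.1 kcal/mol.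

The treatment of low modes after Grimme gives each vibration an entropy between that of a harmonic oscillator and that of a free rotor, the softer the vibration the closer to the rotor, while zero-point energy and enthalpy stay harmonic. With that treatment we have a barrier in free energy (low modes after Grimme, 1 atm) above the separated molecules at ωB97M-V/def2-TZVP//B3LYP-D3(BJ)/def2-SVP in the gas phase that comes to 37.6 kcal/mol. We change the standard state and write a barrier in free energy (harmonic, 1 M) above the separated molecules at ωB97M-V/def2-TZVP//B3LYP-D3(BJ)/def2-SVP in the gas phase that comes to 35.5 kcal/mol. The Grimme treatment at that standard state gives a barrier in free energy (low modes after Grimme, 1 M) above the separated molecules at ωB97M-V/def2-TZVP//B3LYP-D3(BJ)/def2-SVP in the gas phase that comes to 35.7 kcal/mol.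

Where does the step lead? The calculation has a reaction energy of -32.6 kcal/mol in electronic energy between the minima at the two ends of the path at B3LYP-D3(BJ)/def2-SVP in the gas phase. We also have a reaction energy of -26.8 kcal/mol in electronic energy between the minima at the two ends of the path at ωB97M-V/def2-TZVP//B3LYP-D3(BJ)/def2-SVP in the gas phase. Finally we write a reaction energy of -34.2 kcal/mol in electronic energy between the separate, relaxed molecules of the two sides at ωB97M-V/def2-TZVP//B3LYP-D3(BJ)/def2-SVP in the gas phase. The blind forecast of -30.0 kcal/mol for the reaction energy in electronic energy between the separate, relaxed molecules of the two sides at ωB97M-V/def2-TZVP//B3LYP-D3(BJ)/def2-SVP in the gas phase lies 4.2 kcal/mol over the calculated value.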